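`Clc1ccc([N:2]=[N+:9]=[N-:1])cc1.C/[CH:7]=[CH:8]/CC#N`

Five atoms make the ring I have to watch: N2, N9, N1, C8 and C7. Three of them are nitrogens in a row, and two are the carbons of a double bond. I write the whole thing out so I can see it: `Clc1ccc([N:2]=[N+:9]=[N-:1])cc1.C/[CH:7]=[CH:8]/CC#N>>C[C@@H:7]1[N:2](c2ccc(Cl)cc2)[N:9]=[N:1][C@H:8]1CC#N`. As drawn, from left to right, this step is a 1,3-dipolar cycloaddition of an azide to an alkene.

I read the left side. N2 is the azide nitrogen that carries the chlorophenyl ring. N9 stands in the middle of the chain and has the formal plus charge. N1 is the terminal nitrogen and has the formal minus charge. C7 carries a methyl group. C8 carries a methylene group, and the cyano group hangs on that.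

Now the right side. N2 is bonded to C7. N1 is bonded to C8. So a ring closes. The drawn product ring has five members, three nitrogens and two carbons. I commit to the count: two bonds form, N2-C7 and N1-C8. C7-C8 drops to a single bond. N2-N9 drops to a single bond. The chlorophenyl ring stays on N2, the methyl group stays on C7, and the cyano group stays at the end of its side chain.

That is all the drawing gives me. The rest needs the calculation, so I fix its terms. The level is B3LYP-D3(BJ)/def2-SVP in the gas phase, the energies are given in electronic energy and a barrier is counted from the complex of the two partners, unless something else is named. By bond order is meant the Wiberg bond order in the IAO basis.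

I look at N2-C7 and N1-C8 along the path, and I take them one place at a time. At 23% of the stretch of the path in which the bonds change, the electronic energy at B3LYP-D3(BJ)/def2-SVP in the gas phase is 18.1 kcal/mol above the complex of the two partners, with N2-C7 at 2.34 Å (bond order 0.15), N1-C8 at 2.34 Å (0.16).

Where does the transition state lie? The transition state is reached at 43% of the stretch of the path in which the bonds change.

How high is it? The calculation finds a barrier of 21.1 kcal/mol at B3LYP-D3(BJ)/def2-SVP in the gas phase, in electronic energy, above the complex of the two partners. Beside it stands a barrier of 25.3 kcal/mol at ωB97M-V/def2-TZVP//B3LYP-D3(BJ)/def2-SVP in the gas phase, in electronic energy, above the complex of the two partners.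

Is that transition state early or late? The two forming bonds have made 35% of their change in bond order at the transition state, on average: by that measure (under 40% early, over 60% late) it is early; where it lies on the way, in per cent of the stretch, is another measure. The path has a single stage.

Next I check N2-C7 and N1-C8 once more, with the same five atoms in view. At 76% of the stretch of the path in which the bonds change, the electronic energy at B3LYP-D3(BJ)/def2-SVP in the gas phase is 7.6 kcal/mol above the complex of the two partners, with N2-C7 at 1.85 Å (bond order 0.69), N1-C8 at 1.73 Å (0.80). At 76% of that stretch the path is not yet at its end: the energy there lies 26.9 kcal/mol above the minimum at the product end of the path. The step has a -19.3 kcal/mol reaction energy at B3LYP-D3(BJ)/def2-SVP in the gas phase, in electronic energy, between the minima at the two ends of the path.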